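In `O[O-:9]` the anionic oxygen O9 is bonded to a second oxygen that bears a hydrogen. In `C1CC[CH:3]([Br:4])C1` the carbon C3 carries the bromine Br4 and one hydrogen, and it is flanked by two methylene groups of a five-membered ring. The products `O[O:9][CH:3]1CCCC1` and `[Br-:4]` show what must happen: O9-C3 forms and C3-Br4 breaks.

The forecaster reasoned that the neighbouring oxygen with its lone pairs would make the charged oxygen an unusually reactive nucleophile. It reasoned that the ring could flatten at the attacked carbon at small cost, but that the two flanking ring carbons would hinder the approach. The forecaster thought that the polar medium would stabilise the anion before reaction, so that the barrier should be that of an ordinary secondary bromide. For the reaction energy, the forecaster argued that the two bonds exchanged should be alike in strength, and that moving the charge onto bromide should release energy. It expected the medium to take back part of that release.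

For every energy that comes next, the level is ωB97M-V/def2-TZVP//B3LYP-D3(BJ)/ma-def2-SVP (with p functions on hydrogen) in a conductor-like polarizable continuum model of acetonitrile and the energies are given in electronic energy, unless something else is named; a barrier is counted from the separated molecules; the geometries were optimised in that medium too. The saddle point stands at a 4.5 kcal/mol barrier in electronic energy above the separated molecules at ωB97M-V/def2-TZVP//B3LYP-D3(BJ)/ma-def2-SVP (with p functions on hydrogen) in a conductor-like polarizable continuum model of acetonitrile. On this height, the blind forecast of 18.0 kcal/mol for the barrier in electronic energy above the separated molecules at ωB97M-V/def2-TZVP//B3LYP-D3(BJ)/ma-def2-SVP (with p functions on hydrogen) in a conductor-like polarizable continuum model of acetonitrile lies 13.5 kcal/mol over the calculated value. The products lie at a reaction energy of -50.9 kcal/mol in electronic energy between the separate, relaxed molecules of the two sides at ωB97M-V/def2-TZVP//B3LYP-D3(BJ)/ma-def2-SVP (with p functions on hydrogen) in a conductor-like polarizable continuum model of acetonitrile. The blind forecast of -28.0 kcal/mol for the reaction energy in electronic energy between the separate, relaxed molecules of the two sides at ωB97M-V/def2-TZVP//B3LYP-D3(BJ)/ma-def2-SVP (with p functions on hydrogen) in a conductor-like polarizable continuum model of acetonitrile lies 22.9 kcal/mol over the calculated value.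

The same saddle point carries other numbers once the kind of energy is changed. As a start, going from electronic energy to electronic energy with zero-point energy at B3LYP-D3(BJ)/ma-def2-SVP (with p functions on hydrogen) in a conductor-like polarizable continuum model of acetonitrile moves the barrier, counted from the separated molecules, by 0.3 kcal/mol, which counts as about the same. The enthalpy of activation is the difference in enthalpy between the saddle point and the starting molecules, that is, the electronic difference with zero-point and thermal terms added. For this step, going from electronic energy to enthalpy at B3LYP-D3(BJ)/ma-def2-SVP (with p functions on hydrogen) in a conductor-like polarizable continuum model of acetonitrile moves the barrier, counted from the separated molecules, by 0.2 kcal/mol, which counts as about the same. With the entropy term included, going from electronic energy to free energy (harmonic, 1 atm) at B3LYP-D3(BJ)/ma-def2-SVP (with p functions on hydrogen) in a conductor-like polarizable continuum model of acetonitrile raises the barrier, counted from the separated molecules, by 10.1 kcal/mol. The harmonic value is a 14.6 kcal/mol barrier in free energy (harmonic, 1 atm) above the separated molecules at ωB97M-V/def2-TZVP//B3LYP-D3(BJ)/ma-def2-SVP (with p functions on hydrogen) in a conductor-like polarizable continuum model of acetonitrile. Changing the treatment of the low modes leads to a 15.2 kcal/mol barrier in free energy (low modes after Grimme, 1 atm) above the separated molecules at ωB97M-V/def2-TZVP//B3LYP-D3(BJ)/ma-def2-SVP (with p functions on hydrogen) in a conductor-like polarizable continuum model of acetonitrile. Changing the standard state as well leaves a 13.3 kcal/mol barrier in free energy (low modes after Grimme, 1 M) above the separated molecules at ωB97M-V/def2-TZVP//B3LYP-D3(BJ)/ma-def2-SVP (with p functions on hydrogen) in a conductor-like polarizable continuum model of acetonitrile.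

The functional and basis set can be varied too: with the saddle point and the minima on both sides kept as optimised at B3LYP-D3(BJ)/ma-def2-SVP (with p functions on hydrogen), the barrier in electronic energy above the separated molecules in a conductor-like polarizable continuum model of acetonitrile comes to 4.8 kcal/mol at B3LYP-D3(BJ)/ma-def2-SVP (with p functions on hydrogen), 1.9 kcal/mol at B3LYP-D3(BJ)/def2-TZVP, 3.6 kcal/mol at PBE0-D3(BJ)/def2-TZVP, 6.2 kcal/mol at ωB97X-D/def2-TZVP and 4.5 kcal/mol at ωB97M-V/def2-TZVP. The medium is the remaining variable. In the geometry's own medium, going from the gas phase to a conductor-like polarizable continuum model of acetonitrile at B3LYP-D3(BJ)/ma-def2-SVP (with p functions on hydrogen), both on the geometries optimised in a conductor-like polarizable continuum model of acetonitrile, in electronic energy, raises the barrier, counted from the separated molecules, by 26.9 kcal/mol. For the second medium, going from the gas phase to a conductor-like polarizable continuum model of dichloromethane at B3LYP-D3(BJ)/ma-def2-SVP (with p functions on hydrogen), both on the geometries optimised in a conductor-like polarizable continuum model of acetonitrile, in electronic energy, raises the barrier, counted from the separated molecules, by 24.6 kcal/mol. For the third, going from the gas phase to a conductor-like polarizable continuum model of water at B3LYP-D3(BJ)/ma-def2-SVP (with p functions on hydrogen), both on the geometries optimised in a conductor-like polarizable continuum model of acetonitrile, in electronic energy, raises the barrier, counted from the separated molecules, by 27.3 kcal/mol.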